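Trust nothing yet but the drawing: `COC(=O)C[C:3]#[N+:7][S-:6].C[C:2]#[C:8]C=O>>COC(=O)C[c:3]1[n:7][s:6][c:2](C)[c:8]1C=O`. What sits where? C3 carries a methylene group, and that methylene is bonded to a methyl ester group. C3 is triple-bonded to N7, which bears a positive formal charge, and N7 is bonded to S6, which bears a negative one. On the other partner, C2 carries a methyl group and C8 carries a formyl group, and these two carbons share a triple bond. Now the right-hand side. The product as drawn holds a five-membered ring. Going round it from C3, the atoms run N7, S6, C2, C8. Two bonds form: C3-C8 joins the carbon with the ester-bearing methylene to the carbon with the formyl group, and S6-C2 joins the sulfur to the carbon with the methyl group. C3-N7 and C8-C2 stand in the drawing as triple bonds on the left and as ring bonds on the right. The ester group and the formyl group both appear on the right as drawn on the left, the ester group on the methylene and the formyl group on C8. As drawn, from left to right, this step is a 1,3-dipolar cycloaddition of a nitrile sulfide to an alkyne.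

Each claim from here on must show its number, and each number its terms. What follows is electronic energy at B3LYP-D3(BJ)/def2-SVP in the gas phase wherever nothing else is named, with each barrier counted from the complex of the two partners. The bond orders are of Wiberg's kind, in the IAO basis.

How far apart do C3 and C8 stand, and S6 and C2? 2% into the stretch of the path in which the bonds change, the electronic energy at B3LYP-D3(BJ)/def2-SVP in the gas phase stands at 7.9 kcal/mol above the complex of the two partners; C3-C8 is 2.78 Å long (bond order 0.03), S6-C2 is 2.85 Å long (0.10). Where does the transition state lie? The transition state lies at 29% of the stretch of the path in which the bonds change. And how far have the bond changes come there? Judged by how far the bond changes have come, the transition state is early. How high is that transition state? The climb comes out as a barrier of 13.0 kcal/mol in electronic energy above the complex of the two partners at B3LYP-D3(BJ)/def2-SVP in the gas phase. Beside it stands a barrier of 14.7 kcal/mol in electronic energy above the complex of the two partners at ωB97M-V/def2-TZVP//B3LYP-D3(BJ)/def2-SVP in the gas phase.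

How many stages does the path have? The path has a single stage. Do C3-C8 and S6-C2 change together or one after the other? C3-C8 reaches half of its change at 52% of the stretch of the path in which the bonds change, and S6-C2 reaches half of its change at 54% of that stretch.

Look again at C3-C8 and S6-C2: how long are they further on? 76% into the stretch of the path in which the bonds change, the electronic energy at B3LYP-D3(BJ)/def2-SVP in the gas phase stands at 31.2 kcal/mol below the complex of the two partners; C3-C8 is 1.64 Å long (bond order 0.97), S6-C2 is 2.15 Å long (0.89). The point at 76% of that stretch is not the path's end: its energy stands 42.4 kcal/mol above the minimum at the product end of the path. The calculation gives a reaction energy of -73.6 kcal/mol in electronic energy between the minima at the two ends of the path at B3LYP-D3(BJ)/def2-SVP in the gas phase. With the geometries unchanged, a better level, ωB97M-V/def2-TZVP, gives this step a reaction energy of -82.0 kcal/mol.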